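Question: in the step `O=[C:8]=[C:3](C1CCCC1)/[CH:4]=[CH:7]\[CH:1]=[CH2:2]>>O=[C:8]1[CH2:2][CH:1]=[CH:7][CH:4]=[C:3]1C1CCCC1`, which bonds change between the labelled atoms, and how high is its barrier?

A cyclopentyl group sits on C3, which bears no hydrogen and is bonded to C8 and C4 as well. C8 is the ketene carbon: it has the oxygen as one partner, by a double bond, and C3 as the other, and it bears no hydrogen either. C4, C7 and C1 each bear one hydrogen and no other substituent. C2 is a methylene end, double-bonded to C1. The open chain thus runs through six carbons, C8, C3, C4, C7, C1 and C2, with double bonds at C8-C3, C4-C7 and C1-C2. The C4-C7 double bond is drawn with C3 and C1 on the same side of it.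

The step drawn here, read from left to right, is a six-electron ring closure of a dienylketene to a cyclohexa-2,4-dienone.

The one bond that forms is C8-C2, between the ketene carbon and the methylene end. C8-C3 drops to a single bond, C4-C7 drops to a single bond, and C1-C2 drops to a single bond. C3-C4 rises to a double bond, and C7-C1 rises to a double bond. No bond breaks outright, and no hydrogen moves from one carbon to another. The carbon-oxygen double bond is drawn on both sides of the step, and the cyclopentyl ring is untouched.

The product is a cyclic ketone with a ring of six carbons. C8 is now a ketone carbon with three partners, the oxygen, C3 and C2, and C2 is a ring methylene between C8 and C1.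

Electronic energies in the gas phase, barriers from the reactant at its lowest located minimum; both levels on geometries from B3LYP-D3(BJ)/def2-SVP. 10.6 kcal/mol at B3LYP-D3(BJ)/def2-SVP, 11.6 kcal/mol at B3LYP-D3(BJ)/def2-TZVP: this step's barrier moves by +1.0 kcal/mol between the two. Over 66 steps of the class, computed alike, that change has a median of +1.3 kcal/mol; its middle eight tenths run from +0.9 kcal/mol to +1.7 kcal/mol: this step lies inside that span. A next step of this class computed alike: its barrier at B3LYP-D3(BJ)/def2-SVP plus the class's median, give or take 0.4 kcal/mol, is what to expect at B3LYP-D3(BJ)/def2-TZVP: it held in eight of ten or more of these steps. On this step itself 10.6 kcal/mol with the median added gives 11.9 kcal/mol, 0.3 kcal/mol from the 11.6 kcal/mol at B3LYP-D3(BJ)/def2-TZVP: within that allowance; with nothing added the two barriers lie 1.0 kcal/mol apart; this step is one of the 66 steps counted.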